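`[H]/N=[C:4]1\[O:2]C[C:5](C)=[C:1]1C`

Two bonds carry this step: C5-O2 forms and C4-O2 breaks. In the starting material `[H]/N=[C:4]1\[O:2]C[C:5](C)=[C:1]1C` the oxygen O2 is part of a five-membered ring, bonded to the imine carbon C4 on one side and to a methylene group on the other. C4 is joined to C1, and C1 is joined to C5, each of these two carbons bearing a methyl group. In the product `C[C:1]([C:5]1(C)C[O:2]1)=[C:4]=N` the oxygen has let go of C4 and sits on C5, so that O2, C5 and the methylene carbon make up a three-membered ring. Along the carbon chain, C1-C5 drops to a single bond and C4-C1 rises to a double bond, which leaves C4 doubly bonded to both C1 and nitrogen.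

At the saddle point the reacting atoms C4, O2, C5 and C1 form a ring of four atoms. The saddle point and the minima on both sides of it were optimised at B3LYP-D3(BJ)/def2-SVP in the gas phase; every other level named below was applied to those same structures.

How high is the climb for moving an oxygen from one carbon to another across such a ring? What does the barrier come to at each of the other levels? And where does the product end lie?

A word on conventions comes before any energy: what follows is electronic energy at B3LYP-D3(BJ)/def2-SVP in the gas phase wherever nothing else is named, with each barrier counted from the minimum at the reactant end of the path. For the climb itself, the barrier in electronic energy above the minimum at the reactant end of the path in the gas phase, always with the saddle point and the minima on both sides as optimised at B3LYP-D3(BJ)/def2-SVP, comes to 83.9 kcal/mol at B3LYP-D3(BJ)/def2-SVP, 84.2 kcal/mol at B3LYP/def2-SVP, 89.7 kcal/mol at M06-2X/def2-TZVP and 86.7 kcal/mol at ωB97M-V/def2-TZVP.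

Now the product side. The level of the geometry yields a reaction energy in electronic energy between the minima at the two ends of the path at B3LYP-D3(BJ)/def2-SVP in the gas phase that comes to 50.3 kcal/mol. With the dispersion term left off, the calculation has a reaction energy in electronic energy between the minima at the two ends of the path at B3LYP/def2-SVP//B3LYP-D3(BJ)/def2-SVP in the gas phase that comes to 49.8 kcal/mol. Next in line is a reaction energy in electronic energy between the minima at the two ends of the path at M06-2X/def2-TZVP//B3LYP-D3(BJ)/def2-SVP in the gas phase that comes to 45.9 kcal/mol. The fourth level returns a reaction energy in electronic energy between the minima at the two ends of the path at ωB97M-V/def2-TZVP//B3LYP-D3(BJ)/def2-SVP in the gas phase that comes to 48.2 kcal/mol.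

That leaves the shifts in the barrier against the level of the geometry, taken in the same order. As for dispersion, at B3LYP-D3(BJ)/def2-SVP, in electronic energy, the D3(BJ) dispersion term moves the barrier, counted from the minimum at the reactant end of the path, by 0.4 kcal/mol, which counts as about the same. Set against B3LYP-D3(BJ)/def2-SVP, M06-2X/def2-TZVP//B3LYP-D3(BJ)/def2-SVP raises the barrier, counted from the minimum at the reactant end of the path, by 5.9 kcal/mol, both in electronic energy in the gas phase. Set against B3LYP-D3(BJ)/def2-SVP, ωB97M-V/def2-TZVP//B3LYP-D3(BJ)/def2-SVP raises the barrier, counted from the minimum at the reactant end of the path, by 2.8 kcal/mol, both in electronic energy in the gas phase.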